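`C[C:4]#[N+:3][O-:7].N#CC/[N:6]=[CH:8]/c1ccccc1`

Bonds to make, by label, are C4-N6 and O7-C8, and the reaction to read them from is `C[C:4]#[N+:3][O-:7].N#CC/[N:6]=[CH:8]/c1ccccc1>>C[C:4]1=[N:3][O:7][C@@H:8](c2ccccc2)[N:6]1CC#N`. As drawn, from left to right, this step is a 1,3-dipolar cycloaddition of a nitrile oxide to an imine. The nitrile oxide is `C[C:4]#[N+:3][O-:7]`: a methyl group on C4, C4 triple-bonded to N3, and N3 bonded to O7, with a formal plus charge on N3 and a formal minus charge on O7. The imine is `N#CC/[N:6]=[CH:8]/c1ccccc1`: N6 double-bonded to C8, a phenyl ring and a hydrogen on C8, and a cyanomethyl group on N6, with one methylene carbon between N6 and the cyano group. The new C4-N6 bond joins the nitrile oxide carbon to the imine nitrogen. The new O7-C8 bond joins the nitrile oxide oxygen to the imine carbon. C4-N3 is drawn triple in the nitrile oxide and double in the product, `C[C:4]1=[N:3][O:7][C@@H:8](c2ccccc2)[N:6]1CC#N`. N6-C8 drops to a single bond. The formal charges on N3 and O7 are gone in the product. The product ring has five atoms, in the order C4, N3, O7, C8, N6. N6 now has three single bonds, to C4, C8 and the methylene carbon. C8 now carries four different groups, O7, N6, the phenyl ring and the hydrogen, and is drawn as a stereocentre with one configuration. As its zero a barrier has the separated molecules; every barrier here is an electronic energy at B3LYP-D3(BJ)/def2-SVP; every structure stays as optimised in the gas phase; a solvent model changes the energy alone. The barrier of this step is 5.4 kcal/mol in the gas phase, 8.8 kcal/mol in a conductor-like polarizable continuum model of acetonitrile, a shift of +3.4 kcal/mol with the change of medium. Taking the 73 counted steps of the class together, the median shift of the barrier is +2.2 kcal/mol; eight of ten lie between +0.6 kcal/mol and +3.2 kcal/mol; this step, itself counted, lies above that span. If a further step of this class is in question, the estimate of the barrier in the conductor-like model of acetonitrile is the value in the gas phase plus 2.2 kcal/mol; the margin that goes with the estimate is 1.6 kcal/mol (so far does the span reach from its median); the margin speaks of the shift alone and leaves open whether the continuum model is right; more than half of the median shift is margin here (1.6 kcal/mol of 2.2 kcal/mol): the direction carries to a further step, the size much less so. This step's barrier by the rule is 5.4 kcal/mol plus 2.2 kcal/mol, which is 7.6 kcal/mol, beside 8.8 kcal/mol computed in the conductor-like model of acetonitrile, a distance of 1.2 kcal/mol, inside the margin; without the 2.2 kcal/mol of the rule the gap is 3.4 kcal/mol; the margin goes by the span's longer side, so a step past the end that lies nearer the median may still be inside it.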